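`CC[C@H:9]([CH:4]=[CH2:8])[N+:7](C)(C)[O-:5]>>CC/[CH:9]=[CH:4]/[CH2:8][O:5][N:7](C)C`

`COC(OC)[C@H:9]([CH:4]=[CH2:8])[N+:7](C)(C)[O-:5]>>COC(OC)/[CH:9]=[CH:4]/[CH2:8][O:5][N:7](C)C`

The two reactions drawn here belong to one class: read from left to right, each is a [2,3]-Meisenheimer rearrangement of an allylic amine oxide.

One change between the two structures: the group on C9. The ethyl member carries an ethyl group there; the dimethoxymethyl member carries a carbon bearing one hydrogen and two methoxy groups. Everything else is shared. Each reactant is an overall neutral amine oxide, with a formal plus charge on N7 and a formal minus charge on O5. N7 also holds two methyl groups and is bonded to C9. C9 is a stereocentre, with four different substituents: one hydrogen, the varied group, N7 and a vinyl group made up of C4 and its terminal methylene carbon C8.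

The bond changes are the same in both reactions. C8-O5 forms and C9-N7 breaks. C4-C9 rises to a double bond and C8-C4 drops to a single bond. Note the position: the varied group sits directly on C9, an atom that loses a bond.

Each product is a neutral open-chain molecule. O5 is now bonded to C8 and still to N7, which keeps both methyl groups. The new double bond is drawn trans, and the varied group stays on C9, now an alkene carbon and no stereocentre.

Each structure is the one optimised in the gas phase, with the solvent model added by a single-point calculation; the numbers compared are electronic energies at B3LYP-D3(BJ)/def2-SVP; the zero of both barriers is the reactant at its lowest located minimum; gaps of 1.0 kcal/mol or less are left uncalled.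

In the gas phase the barrier is 10.6 kcal/mol for the ethyl member and 8.9 kcal/mol for the dimethoxymethyl member; the dimethoxymethyl member's is the lower by 1.7 kcal/mol.

In a conductor-like polarizable continuum model of acetonitrile one finds a barrier of 14.8 kcal/mol for the ethyl member and of 13.2 kcal/mol for the dimethoxymethyl member; the gap is 1.6 kcal/mol, and the lower barrier is the dimethoxymethyl member's.

Between the gas phase and the conductor-like model of acetonitrile the two barriers move by +4.2 kcal/mol (the ethyl member) and +4.3 kcal/mol (the dimethoxymethyl member); the gap, the dimethoxymethyl member's barrier less the ethyl member's, goes from -1.7 kcal/mol to -1.6 kcal/mol: a move of 0.1 kcal/mol.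

Among 196 counted pairs that 103 reactions of the class form, 4.2 kcal/mol is the median size of a barrier's move and 0.8 kcal/mol that of a gap's; eight of ten gaps move by 1.4 kcal/mol or less; the order that is called in the gas phase, in 110 pairs, stands in the conductor-like model of acetonitrile in 99, is turned round in none and is too close to call in 11; this pair is one of those counted.

Should a further pair of this class come up, the gap in the conductor-like model of acetonitrile is estimated as the gap in the gas phase, plus or minus 1.4 kcal/mol in eight cases of ten; against a gap's 0.8 kcal/mol, a barrier's own median move is 4.2 kcal/mol: twice as much or more; these numbers are on the change of medium alone, not on how true the continuum model is.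

With 0.1 kcal/mol, the move of this pair's gap lies within the allowance of 1.4 kcal/mol; and the order stands: the lower barrier is the dimethoxymethyl member's in the gas phase and in the conductor-like model of acetonitrile.

How often such an estimate holds was counted on some computed cases of the class; for further cases it may hold less often.

B3LYP-D3(BJ)/def2-SVP puts the gas-phase barriers too low: on the same geometries ωB97M-V/def2-TZVP gives 21.1 kcal/mol for the ethyl member and 19.9 kcal/mol for the dimethoxymethyl member.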